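`C[C@:7]1(c2ccc(Br)cc2)[CH:2]=[CH:1][CH2:9]1`

Two groups sit on C7, a methyl group and a para-bromophenyl group, and the reaction is drawn as `C[C@:7]1(c2ccc(Br)cc2)[CH:2]=[CH:1][CH2:9]1>>C/[C:7](c1ccc(Br)cc1)=[CH:2]/[CH:1]=[CH2:9]`. The step drawn here, read from left to right, is an electrocyclic ring opening of a cyclobutene.

The reactant's ring has four carbons, C7, C2, C1 and C9, joined in that order, with C9 bonded back to C7. C7 is a stereocentre with four bonds to carbon: to the methyl group, to the aryl group, to C2 and to C9. It carries no hydrogen. The aryl group is a benzene ring with bromine para to the point where C7 is attached. C2 and C1 are the alkene carbons of the four-membered ring, each with one hydrogen, and C2-C1 is the only double bond in that ring. C2 stands next to C7, so the alkene is joined directly to the substituted carbon. C1 is joined to C9, a methylene carbon with two hydrogens and no other group. The bond that is lost therefore has two unlike ends: C7 bears a methyl and an aryl group, and C9 bears two hydrogens.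

The reactant and the product are isomers, with the same atoms on both sides of the arrow. The C7-C9 bond breaks, and the ring opens. The C7-C2 bond rises to a double bond, the C1-C9 bond rises to a double bond, and the C2-C1 bond drops to a single bond. The product is an open-chain diene. C7 now bears its methyl and aryl groups on a double-bond carbon, with the methyl group trans to C1 across the new C7-C2 double bond, and C9 is a terminal methylene on the new C1-C9 double bond.

In this class one molecule passes through the saddle point; level, geometries and harmonic frequencies: B3LYP-D3(BJ)/def2-SVP; an ideal gas, 298.15 K, 1 atm; barriers count from the reactant at its lowest located minimum. A Gibbs free energy of activation adds to the electronic barrier the changes in zero-point energy, thermal enthalpy and, times minus the temperature, entropy. This reaction's barrier: 33.0 kcal/mol in electronic energy, 31.1 kcal/mol in free energy; the correction is -1.9 kcal/mol. Four in five of 208 counted reactions of the class show a correction from -2.5 kcal/mol to -1.3 kcal/mol, median -1.8 kcal/mol; here it lies inside that range. Taking 1.8 kcal/mol off the electronic barrier of each of these reactions gave the one in free energy to within 0.7 kcal/mol in at least four cases in five: the margin to keep. Here: 31.2 kcal/mol with the median correction, 31.1 kcal/mol by the calculation: 0.1 kcal/mol apart, inside the margin.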